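How many numbers can "the barrier" of one saddle point be, and what separates them?

Start with the bonds, which stay the same whatever number you end up quoting. In `C/[CH:4]=[CH:2]/[CH2:8][SiH2:6]c1cc(F)cc(F)c1>>C[C@H:4]([CH:2]=[CH2:8])[SiH2:6]c1cc(F)cc(F)c1`, Si6-C4 forms and Si6-C8 breaks. Read the labels along the chain. In the reactant Si6 sits on the methylene end C8; in the product it sits on C4, the carbon that carries the methyl group. C8-C2 rises to a double bond and C2-C4 drops to a single bond. Si6 keeps its two hydrogens and its ring with two fluorine atoms throughout.

As drawn, from left to right, this step is a 1,3-silyl shift of an allylsilane.

One saddle point lies between these two minima, and there are several questions to put to it. How high does it stand? What does that height become as we pass from one kind of energy to another? What does it become at another level of theory on the same geometries, and in a continuum solvent?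

We need to fix our terms before any number. Energies are given in electronic energy at ωB97M-V/def2-TZVP//B3LYP-D3(BJ)/def2-SVP in the gas phase, unless something else is named, and a barrier is counted from the reactant at its lowest located minimum. The calculation finds a barrier of 45.7 kcal/mol in electronic energy above the reactant at its lowest located minimum at ωB97M-V/def2-TZVP//B3LYP-D3(BJ)/def2-SVP in the gas phase.

Now walk through the kinds of energy, one at a time. Zero-point energy is the first term to bring in, and with it the step has a barrier of 44.7 kcal/mol in electronic energy with zero-point energy above the reactant at its lowest located minimum at ωB97M-V/def2-TZVP//B3LYP-D3(BJ)/def2-SVP in the gas phase.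

The enthalpy of activation is the difference in enthalpy between the transition state and the reactant: the electronic energy difference plus the zero-point and thermal contributions.

For this step the enthalpy column shows a barrier of 44.3 kcal/mol in enthalpy above the reactant at its lowest located minimum at ωB97M-V/def2-TZVP//B3LYP-D3(BJ)/def2-SVP in the gas phase. Free energy comes next, where the step has a barrier of 45.9 kcal/mol in free energy (harmonic, 1 atm) above the reactant at its lowest located minimum at ωB97M-V/def2-TZVP//B3LYP-D3(BJ)/def2-SVP in the gas phase. The treatment of the low modes is the next choice, and it leaves the step with a barrier of 45.4 kcal/mol in free energy (low modes after Grimme, 1 atm) above the reactant at its lowest located minimum at ωB97M-V/def2-TZVP//B3LYP-D3(BJ)/def2-SVP in the gas phase.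

The standard state is the last choice on this line. In the harmonic treatment, changing it gives a barrier of 45.9 kcal/mol in free energy (harmonic, 1 M) above the reactant at its lowest located minimum at ωB97M-V/def2-TZVP//B3LYP-D3(BJ)/def2-SVP in the gas phase. With the low modes treated as before, the step has a barrier of 45.4 kcal/mol in free energy (low modes after Grimme, 1 M) above the reactant at its lowest located minimum at ωB97M-V/def2-TZVP//B3LYP-D3(BJ)/def2-SVP in the gas phase.

The same comparison can also be made on the energies of the method that optimised the geometries. Going from electronic energy to enthalpy at B3LYP-D3(BJ)/def2-SVP in the gas phase lowers the barrier, counted from the reactant at its lowest located minimum, by 1.4 kcal/mol. For free energy, going from electronic energy to free energy (low modes after Grimme, 1 M) at B3LYP-D3(BJ)/def2-SVP in the gas phase moves the barrier, counted from the reactant at its lowest located minimum, by 0.3 kcal/mol, which counts as about the same.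

Next, keep the geometries and change the method. With the saddle point and the minima on both sides kept as optimised at B3LYP-D3(BJ)/def2-SVP, the barrier in electronic energy above the reactant at its lowest located minimum in the gas phase comes to 48.7 kcal/mol at B3LYP-D3(BJ)/def2-SVP, 47.7 kcal/mol at B3LYP/6-31G(d), 48.6 kcal/mol at ωB97X-D/6-311+G(d,p), 49.2 kcal/mol at ωB97X-D/def2-SVP and 45.7 kcal/mol at ωB97M-V/def2-TZVP. Each alternative can also be set against the starting method. For the first pair, in electronic energy in the gas phase, the change from B3LYP-D3(BJ)/def2-SVP to B3LYP/6-31G(d)//B3LYP-D3(BJ)/def2-SVP moves the barrier, counted from the reactant at its lowest located minimum, by 1.0 kcal/mol, which counts as about the same. For the second, in electronic energy in the gas phase, the change from B3LYP-D3(BJ)/def2-SVP to ωB97X-D/6-311+G(d,p)//B3LYP-D3(BJ)/def2-SVP moves the barrier, counted from the reactant at its lowest located minimum, by 0.1 kcal/mol, which counts as about the same. For the third, in electronic energy in the gas phase, the change from B3LYP-D3(BJ)/def2-SVP to ωB97X-D/def2-SVP//B3LYP-D3(BJ)/def2-SVP moves the barrier, counted from the reactant at its lowest located minimum, by 0.5 kcal/mol, which counts as about the same.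

The surrounding medium is the remaining question. Going from the gas phase to a conductor-like polarizable continuum model of acetonitrile at B3LYP-D3(BJ)/def2-SVP, in electronic energy, moves the barrier, counted from the reactant at its lowest located minimum, by 0.5 kcal/mol, which counts as about the same. In the same way, going from the gas phase to the SMD (solvation model based on density) continuum model of acetonitrile at B3LYP-D3(BJ)/def2-SVP, in electronic energy, moves the barrier, counted from the reactant at its lowest located minimum, by 0.3 kcal/mol, which counts as about the same. Turning to the other solvent, going from the gas phase to a conductor-like polarizable continuum model of toluene at B3LYP-D3(BJ)/def2-SVP, in electronic energy, moves the barrier, counted from the reactant at its lowest located minimum, by 0.3 kcal/mol, which counts as about the same. Finally, going from the gas phase to the SMD (solvation model based on density) continuum model of toluene at B3LYP-D3(BJ)/def2-SVP, in electronic energy, moves the barrier, counted from the reactant at its lowest located minimum, by 0.1 kcal/mol, which counts as about the same.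

Where does the step lead? The calculation shows a reaction energy in electronic energy between the minima at the two ends of the path at B3LYP-D3(BJ)/def2-SVP in the gas phase that comes to 3.4 kcal/mol. The step ends with a reaction energy in electronic energy between the minima at the two ends of the path at ωB97M-V/def2-TZVP//B3LYP-D3(BJ)/def2-SVP in the gas phase that comes to 3.0 kcal/mol.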